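`COC(=O)[C:7]1=[C:4](C=O)[C@@H:9]2O[C@H:5]1[CH:3]=[CH:6]2`

Start with the bonds: C9-C4 and C5-C7 have to be broken, and no bond between separate atoms has to be made. Here is the reaction as drawn: `COC(=O)[C:7]1=[C:4](C=O)[C@@H:9]2O[C@H:5]1[CH:3]=[CH:6]2>>COC(=O)[C:7]#[C:4]C=O.o1[cH:9][cH:6][cH:3][cH:5]1`. The step drawn here, read from left to right, is a retro-Diels-Alder loss of an alkyne from a 7-oxanorbornadiene to a furan.

Read the left side with me. You have a bicyclic molecule. C9 and C5 are the two bridgeheads, and a single oxygen atom links them. Two carbon bridges run between them as well. One is made of C6 and C3, joined by a double bond and carrying only hydrogens. The other is made of C4 and C7, also joined by a double bond; C4 carries the aldehyde group and C7 carries the ester group.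

Now the right side. Cut C9-C4 and C5-C7 and you have two products. C7 and C4 leave as an open chain, with the ester group at one end and the aldehyde group at the other. The oxygen atom, C9, C6, C3 and C5 remain as the furan. The furan is a five-membered ring. Other bonds change with the two that break. C7-C4 is drawn double on the left and triple on the right. C9-C6 and C3-C5 rise to double bonds, and C6-C3 drops to a single bond.

Now walk along the path with me. We need a convention for the numbers: the level is B3LYP-D3(BJ)/def2-SVP in the gas phase and the energies are given in electronic energy, unless something else is named; a barrier is counted from the minimum at the reactant end of the path. And for the bonds, the charges are IAO charges and the bond orders are of Wiberg's kind, in the IAO basis. Keep your eye on C9-C4 and C5-C7: 3% into the stretch of the path in which the bonds change, the electronic energy at B3LYP-D3(BJ)/def2-SVP in the gas phase stands at 16.1 kcal/mol above the minimum at the reactant end of the path; C9-C4 is 1.69 Å long (bond order 0.85), C5-C7 is 1.58 Å long (0.91).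

How high is the pass? The climb is a barrier in electronic energy above the minimum at the reactant end of the path at B3LYP-D3(BJ)/def2-SVP in the gas phase that comes to 33.8 kcal/mol. Beside it stands a barrier in electronic energy above the minimum at the reactant end of the path at ωB97M-V/def2-TZVP//B3LYP-D3(BJ)/def2-SVP in the gas phase that comes to 41.2 kcal/mol.

And where along the stretch is the top? The transition state lies at 54% of the stretch of the path in which the bonds change, and judged by how far the bond changes have come, the transition state is central.

Do the two bonds break together, or one after the other? Along the path C5-C7 lags behind C9-C4, and at the transition state, C9-C4 is further along than C5-C7.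

Where does each of them reach the middle of its change? C9-C4 reaches half of its change at 28% of the stretch of the path in which the bonds change, and C5-C7 reaches half of its change at 60% of that stretch. The path runs in one stage.

Now look at C5-C7 again, with C9-C4 beside it: 75% into the stretch of the path in which the bonds change, the electronic energy at B3LYP-D3(BJ)/def2-SVP in the gas phase stands at 29.8 kcal/mol above the minimum at the reactant end of the path; C9-C4 is 2.79 Å long (bond order 0.07), C5-C7 is 2.20 Å long (0.21). The point at 75% of that stretch is not the path's end: its energy stands 12.6 kcal/mol above the minimum at the product end of the path. The step carries a reaction energy of 17.2 kcal/mol in electronic energy between the minima at the two ends of the path at B3LYP-D3(BJ)/def2-SVP in the gas phase.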